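Look first at what is drawn. In `C[C@H]1[NH:1][C@H:7]1[C@H]1CO1>>C[C@H]1[NH2+:1][C-:7]1[C@H]1CO1` you see a three-membered ring of two carbons and one nitrogen, with a methyl group on one carbon. The other carbon, C7, carries the hydrogen H7 and an oxiran-2-yl group. In `C[C@H]1[NH:1][C@H:7]1C#N>>C[C@H]1[NH2+:1][C-:7]1C#N` everything is the same except that C7 carries a cyano group. What has to happen? C7-H7 breaks and N1-H7 forms, which leaves a formal negative charge on C7 and a formal positive charge on N1. Where does the varied group sit? Directly on C7, an atom that gives up a bond.

What would you say with the structures alone in front of you? The forecaster reasoned that the transition state would lie close to the charge-separated product, so that any help for negative charge on C7 should show up in the barrier. It expected the cyano group to spread that charge onto its own nitrogen and to make H7 easier to detach. The oxiran-2-yl group, in the forecaster's view, would offer only a weak inductive pull and would leave the charge localised on C7. The forecaster therefore expected the cyano member to have the lower barrier, with a wide gap between the two.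

A word on conventions: what follows is electronic energy at ωB97M-V/def2-TZVP on geometries from B3LYP-D3(BJ)/def2-SVP in the gas phase wherever nothing else is named, with each barrier counted from the minimum at the reactant end of the path. On the order of the two members, the blind forecast that the cyano member would have the lower barrier holds: the barrier in electronic energy above the minimum at the reactant end of the path at ωB97M-V/def2-TZVP//B3LYP-D3(BJ)/def2-SVP in the gas phase for the cyano member, 62.6 kcal/mol, is lower than that for the oxiran-2-yl member, 64.9 kcal/mol. How wide is the separation? The barrier in electronic energy above the minimum at the reactant end of the path at ωB97M-V/def2-TZVP//B3LYP-D3(BJ)/def2-SVP in the gas phase of the oxiran-2-yl member lies 2.3 kcal/mol above that of the cyano member. The blind forecast of 14.0 kcal/mol for the gap by which the cyano member would lie below the other, both barriers taken in electronic energy above the minimum at the reactant end of the path at ωB97M-V/def2-TZVP//B3LYP-D3(BJ)/def2-SVP in the gas phase, came out 11.7 kcal/mol too large.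

Now turn to the two saddle points. For what follows, charges are IAO charges and bond orders are Wiberg bond orders in the IAO basis, at B3LYP-D3(BJ)/def2-SVP. Along the path, the transition state is central in both members. You will ask about C7-H7, then about N1-H7, then about the atoms at their ends, and the calculation finds that the two members are about the same in the N1-H7 distance, the C7-H7 distance, the charge on C7 and the charge on H7, all at the transition state. What is left? The nitrogen that receives H7, where the charge on N1 at the transition state of the cyano member, -0.37 e, is more positive than that at the transition state of the oxiran-2-yl member, -0.40 e. And where does the step end? In the optimised end points, the reaction energy in electronic energy between the minima at the two ends of the path at ωB97M-V/def2-TZVP//B3LYP-D3(BJ)/def2-SVP in the gas phase for the oxiran-2-yl member, 45.0 kcal/mol, is higher than that for the cyano member, 40.7 kcal/mol. One further look uses the level of the geometries themselves. There the oxiran-2-yl member has a barrier for the oxiran-2-yl member of 65.3 kcal/mol in electronic energy above the minimum at the reactant end of the path at B3LYP-D3(BJ)/def2-SVP in the gas phase. The cyano member comes to a barrier for the cyano member of 61.7 kcal/mol in electronic energy above the minimum at the reactant end of the path at B3LYP-D3(BJ)/def2-SVP in the gas phase.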